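The dienophile `CO/[CH:1]=[CH:4]/C=O` carries a methoxy group on C1 and a formyl group on C4, and both of these carbons are reacting atoms. It meets two dienes: `C=C/C=C/OC` in the methoxy member, drawn with its labels in `CO/[CH:6]=[CH:9]/[CH:5]=[CH2:2].CO/[CH:1]=[CH:4]/C=O>>CO[C@@H:6]1[CH:9]=[CH:5][CH2:2][C@H:1](OC)[C@H:4]1C=O`, and `[CH2:2]=[CH:5]/[CH:9]=[CH:6]/[N+](=O)[O-]` in the nitro member, which joins the same dienophile. The group that varies stands on C6, directly on a reacting atom. In both members C2-C1 forms at the methylene end of the diene, and C6-C4 forms at the end that bears the varied group. Both paths are exo, with the formyl group s-cis to the C1-C4 double bond and the reacting atoms in a ring of six atoms at the transition state.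

The forecaster reasoned that the methoxy group on C1 would leave C1 electrophilic and C4 nucleophilic. With a methoxy group on C6 the diene should be electron rich, with C2 as its nucleophilic end. The forecaster reasoned that pairing C2 with C1 and C6 with C4 would suit the charge pattern of both partners. A nitro group on C6 should instead make the diene electron poor and C2 its electrophilic end. The forecaster judged the polarities crossed at the required C2-C1 bond. It concluded that the methoxy diene would have the lower barrier, and it guessed the size of the gap.

Energies are given in electronic energy at ωB97M-V/def2-TZVP//B3LYP-D3(BJ)/def2-SVP in the gas phase and a barrier is counted from the separated molecules, unless something else is named. The blind forecast that the methoxy member would have the lower barrier holds: the barrier in electronic energy above the separated molecules at ωB97M-V/def2-TZVP//B3LYP-D3(BJ)/def2-SVP in the gas phase for the nitro member, 24.1 kcal/mol, is higher than that for the methoxy member, 22.6 kcal/mol. On the size of the separation, the blind forecast of 5.0 kcal/mol for the gap by which the methoxy member would lie below the other, both barriers taken in electronic energy above the separated molecules at ωB97M-V/def2-TZVP//B3LYP-D3(BJ)/def2-SVP in the gas phase, came out 3.5 kcal/mol too large. The barrier in electronic energy above the separated molecules at ωB97M-V/def2-TZVP//B3LYP-D3(BJ)/def2-SVP in the gas phase of the nitro member lies 1.5 kcal/mol above that of the methoxy member.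

For what follows, the bond orders are of Wiberg's kind, in the IAO basis and the charges are IAO charges, at B3LYP-D3(BJ)/def2-SVP. The transition state is early in both members. The varied group stands on C6. The next bond to ask about is C6-C4. In the optimised structures, C6-C4 at the transition state of the nitro member, 2.30 Å, is shorter than that bond at the transition state of the methoxy member, 2.81 Å. At the methylene end of the diene, C2-C1 at the transition state of the methoxy member, 1.90 Å, is shorter than that bond at the transition state of the nitro member, 2.04 Å. Within the methoxy member, at the transition state of the methoxy member, C2-C1 is further along than C6-C4. Within the nitro member, C6-C4 at the transition state of the nitro member, 2.30 Å, is longer than C2-C1, 2.04 Å.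

The charges come next, beginning on the atom that bears the varied group: the charge on C6 at the transition state of the nitro member, -0.08 e, is more negative than that at the transition state of the methoxy member, 0.11 e. Its partner across the forming bond shows this: the charge on C4 at the transition state of the methoxy member, -0.30 e, is more negative than that at the transition state of the nitro member, -0.23 e. At the methylene end of the diene, the charge on C2 at the transition state of the nitro member, -0.25 e, is more positive than that at the transition state of the methoxy member, -0.28 e. On the methoxy-bearing carbon of the dienophile, the charge on C1 at the transition state of the methoxy member, 0.12 e, and that at the transition state of the nitro member, 0.11 e, are about the same.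

The step ends at `CO[C@H:1]1[CH2:2][CH:5]=[CH:9][C@@H:6](OC)[C@@H:4]1C=O` for the methoxy member and at `CO[C@@H:1]1[CH2:2][CH:5]=[CH:9][C@H:6]([N+](=O)[O-])[C@H:4]1C=O` for the nitro member. In both drawn products C5-C9 rises to a double bond, while C2-C5, C9-C6 and C1-C4 each drop to a single bond. For these two products, the reaction energy in electronic energy between the separate, relaxed molecules of the two sides at ωB97M-V/def2-TZVP//B3LYP-D3(BJ)/def2-SVP in the gas phase for the methoxy member, -32.8 kcal/mol, is higher than that for the nitro member, -38.2 kcal/mol.

How does the C6-C4 distance at the transition state stand beside the barrier in this pair?

In this pair the lower barrier in electronic energy above the separated molecules at ωB97M-V/def2-TZVP//B3LYP-D3(BJ)/def2-SVP in the gas phase goes with the longer C6-C4 distance at the transition state.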